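`C[C:8]1=[C:6](CC#N)[CH2:7][C:4](=[O:1])[CH2:5]1`

I start with the ring. It has five atoms: C8, C6, C7, C4 and C5. C4 carries the carbonyl oxygen O1 and has a methylene carbon on each side, C7 and C5. C8 bears a methyl group, C6 bears a cyanomethyl group, and these two carbons share the ring's double bond.

Here is the whole reaction as drawn: `C[C:8]1=[C:6](CC#N)[CH2:7][C:4](=[O:1])[CH2:5]1>>C[C:8]([C:6](CC#N)=[CH2:7])=[CH2:5].[C-:4]#[O+:1]`.

I read the changes off it. Two bonds must break, C7-C4 and C5-C4. C4 and O1 leave the ring as carbon monoxide. C7-C6 rises to a double bond. C8-C5 rises to a double bond. C6-C8 drops to a single bond. C4-O1 ends as the triple bond of carbon monoxide.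

As drawn, from left to right, this step is a cheletropic loss of carbon monoxide from a cyclic ketone to a diene.

Now my questions. How high is the barrier of this step? What is its reaction energy? How far do those two numbers differ from level to level?

I fix the structures now. The saddle point and the minima on both sides were optimised at B3LYP-D3(BJ)/def2-SVP in the gas phase. Every other level here is a single point on those structures.

Barriers are counted from the reactant at its lowest located minimum; unless something else is named they are given in electronic energy, in the gas phase, at B3LYP-D3(BJ)/def2-SVP.

I begin with the level of the structures. The step costs a 55.9 kcal/mol barrier in electronic energy above the reactant at its lowest located minimum at B3LYP-D3(BJ)/def2-SVP in the gas phase. For the two sides I note a reaction energy in electronic energy between the separate, relaxed molecules of the two sides at B3LYP-D3(BJ)/def2-SVP in the gas phase that comes to 30.8 kcal/mol.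

Next I remove the dispersion term and leave the basis set alone. At B3LYP-D3(BJ)/def2-SVP, in electronic energy, the D3(BJ) dispersion term lowers the barrier, counted from the reactant at its lowest located minimum, by 1.6 kcal/mol. The step now carries a 57.5 kcal/mol barrier in electronic energy above the reactant at its lowest located minimum at B3LYP/def2-SVP//B3LYP-D3(BJ)/def2-SVP in the gas phase. The two sides now show a reaction energy in electronic energy between the separate, relaxed molecules of the two sides at B3LYP/def2-SVP//B3LYP-D3(BJ)/def2-SVP in the gas phase that comes to 28.0 kcal/mol.

I put the dispersion term back and change the basis set. Going from B3LYP-D3(BJ)/def2-SVP to B3LYP-D3(BJ)/6-31G(d)//B3LYP-D3(BJ)/def2-SVP, in electronic energy in the gas phase, lowers the barrier, counted from the reactant at its lowest located minimum, by 1.8 kcal/mol. That gives a 54.1 kcal/mol barrier in electronic energy above the reactant at its lowest located minimum at B3LYP-D3(BJ)/6-31G(d)//B3LYP-D3(BJ)/def2-SVP in the gas phase. For the two sides I write down a reaction energy in electronic energy between the separate, relaxed molecules of the two sides at B3LYP-D3(BJ)/6-31G(d)//B3LYP-D3(BJ)/def2-SVP in the gas phase that comes to 30.7 kcal/mol.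

On to another functional and another basis set. Going from B3LYP-D3(BJ)/def2-SVP to PBE0-D3(BJ)/def2-TZVP//B3LYP-D3(BJ)/def2-SVP, in electronic energy in the gas phase, raises the barrier, counted from the reactant at its lowest located minimum, by 3.7 kcal/mol. The step here costs a 59.6 kcal/mol barrier in electronic energy above the reactant at its lowest located minimum at PBE0-D3(BJ)/def2-TZVP//B3LYP-D3(BJ)/def2-SVP in the gas phase. The two sides come with a reaction energy in electronic energy between the separate, relaxed molecules of the two sides at PBE0-D3(BJ)/def2-TZVP//B3LYP-D3(BJ)/def2-SVP in the gas phase that comes to 35.7 kcal/mol.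

One pair remains, a single functional in two basis sets. I take them in turn. Going from B3LYP-D3(BJ)/def2-SVP to ωB97X-D/def2-SVP//B3LYP-D3(BJ)/def2-SVP, in electronic energy in the gas phase, raises the barrier, counted from the reactant at its lowest located minimum, by 8.5 kcal/mol. The step carries a 64.4 kcal/mol barrier in electronic energy above the reactant at its lowest located minimum at ωB97X-D/def2-SVP//B3LYP-D3(BJ)/def2-SVP in the gas phase. The two sides show a reaction energy in electronic energy between the separate, relaxed molecules of the two sides at ωB97X-D/def2-SVP//B3LYP-D3(BJ)/def2-SVP in the gas phase that comes to 35.4 kcal/mol.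

Now the second basis set of the pair. Going from B3LYP-D3(BJ)/def2-SVP to ωB97X-D/def2-TZVP//B3LYP-D3(BJ)/def2-SVP, in electronic energy in the gas phase, raises the barrier, counted from the reactant at its lowest located minimum, by 4.8 kcal/mol. The step costs a 60.7 kcal/mol barrier in electronic energy above the reactant at its lowest located minimum at ωB97X-D/def2-TZVP//B3LYP-D3(BJ)/def2-SVP in the gas phase. For the two sides I close with a reaction energy in electronic energy between the separate, relaxed molecules of the two sides at ωB97X-D/def2-TZVP//B3LYP-D3(BJ)/def2-SVP in the gas phase that comes to 29.0 kcal/mol.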